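`CC[C:7](=[O:1])/[CH:9]=[CH:3]\[O:4][Si:8](C)(C)C`

O1-Si8 has to form and O4-Si8 has to break in `CC[C:7](=[O:1])/[CH:9]=[CH:3]\[O:4][Si:8](C)(C)C>>CC/[C:7]([O:1][Si:8](C)(C)C)=[CH:9]/[CH:3]=[O:4]`. The step drawn here, read from left to right, is a 1,5-shift of a silyl group between the two oxygens of a silyl enol ether of a 1,3-dicarbonyl compound. The reactant `CC[C:7](=[O:1])/[CH:9]=[CH:3]\[O:4][Si:8](C)(C)C` is an open chain with no ring and no formal charge. Its carbonyl carbon C7 carries O1 as a double-bonded oxygen, an ethyl group and the vinylic carbon C9. C9 bears one hydrogen and is double-bonded to C3, which bears one hydrogen and O4. O4 joins C3 to silicon, and Si8 carries three methyl groups in addition to O4. Across the C9-C3 double bond, C7 and O4 stand cis as drawn. O1 and O4 are the two ends of the chain O1, C7, C9, C3, O4, with three carbons between them. The silyl group passes from O4 to O1 with its three methyl groups unchanged. The ethyl group on C7 and the hydrogens on C9 and C3 keep their bonds. Four further bonds change order within the chain: C7-C9 rises to a double bond, C3-O4 rises to a double bond, O1-C7 drops to a single bond, and C9-C3 drops to a single bond. The product `CC/[C:7]([O:1][Si:8](C)(C)C)=[CH:9]/[CH:3]=[O:4]` is again a silyl enol ether, now with an aldehyde group at C3, and C7 bears the ethyl group and the silylated oxygen O1. Across C7-C9, O1 and C3 stand cis as drawn. Electronic energies in the gas phase, barriers from the reactant at its lowest located minimum; both levels on geometries from B3LYP-D3(BJ)/def2-SVP. Between B3LYP/def2-SVP and B3LYP-D3(BJ)/def2-SVP this step's barrier moves by -0.9 kcal/mol: from 11.1 kcal/mol to 10.2 kcal/mol. Over 96 steps of the class, computed alike, that change has a median of -0.3 kcal/mol; its middle eight tenths run from -0.8 kcal/mol to +0.4 kcal/mol: this step lies under the lower end of that span. Between B3LYP/def2-SVP and B3LYP-D3(BJ)/def2-SVP the class's median move is small, -0.3 kcal/mol: on a next step of this class computed alike it is the allowance that counts: 0.7 kcal/mol around the barrier at B3LYP/def2-SVP with the median added, as in eight of ten or more of these steps. This step's own sum, 10.8 kcal/mol, misses its barrier at B3LYP-D3(BJ)/def2-SVP by 0.6 kcal/mol: within the allowance; the allowance is the longer of the span's two sides, so a step beyond the span's nearer end can still lie within the allowance; taken as it is, the barrier at B3LYP/def2-SVP misses that at B3LYP-D3(BJ)/def2-SVP by 0.9 kcal/mol; this step is itself among the 96 steps counted.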